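What goes on in the step `c1coc(C/[C:1](=[O+:5]/[O-:9])[CH2:2]c2ncco2)n1>>c1coc(C/[C:1]([O:5][OH:9])=[CH:2]\c2ncco2)n1`, and what barrier does it have?

H2-O9 has to form and H2-C2 has to break. The step drawn here, read from left to right, is a 1,4-shift of a hydrogen from the syn alkyl group of a carbonyl oxide to its end oxygen. Start with the reactant, which is a carbonyl oxide. C1 is double-bonded to O5, O5 carries the formal positive charge, and O9, the end oxygen, carries the formal negative charge. C1 also bears two carbon groups, and as drawn these are the same group: a methylene carbon joined to an oxazole ring. That ring has five members, among them one oxygen and one nitrogen, and it is attached through the ring carbon lying between those two atoms. One of the two methylene carbons is C2, which holds H2 and one other hydrogen. The drawing places O9 cis to C2 across C1-O5, and trans to the other methylene carbon. The chain C2, C1, O5, O9 links the carbon that gives up H2 to the oxygen that takes it.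

Now the product, a vinyl hydroperoxide. C2-C1 rises to a double bond and C1-O5 drops to a single bond. O9 now bears the former H2, C1 bears the new hydroperoxy group through O5, and C2 bears one hydrogen and its oxazole ring. Neither formal charge remains. As drawn, O5 lies trans to the ring on C2 across the new double bond.

Barriers from the reactant at its lowest located minimum, in electronic energy, in the gas phase, on geometries optimised at B3LYP-D3(BJ)/def2-SVP. +1.2 kcal/mol: by so much this step's barrier moves from B3LYP-D3(BJ)/def2-SVP, 13.2 kcal/mol, to B3LYP-D3(BJ)/def2-TZVP, 14.4 kcal/mol. Over 52 steps of the class, computed alike, that change has a median of +1.3 kcal/mol; its middle eight tenths run from +0.6 kcal/mol to +1.8 kcal/mol: this step lies inside that span. What carries over to a next step computed alike is the barrier at B3LYP-D3(BJ)/def2-SVP plus the class's median, with an allowance of 0.7 kcal/mol, as an estimate of the barrier at B3LYP-D3(BJ)/def2-TZVP: of the steps counted, eight of ten or more bear that out. Left as it stands, this step's 13.2 kcal/mol at B3LYP-D3(BJ)/def2-SVP lies 1.2 kcal/mol from its barrier at B3LYP-D3(BJ)/def2-TZVP; once the median is added the distance is 0.1 kcal/mol (the sum: 14.5 kcal/mol): within the allowance. This step is itself among the 52 steps counted.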